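`COC(=O)c1ccc([CH2:3][CH2:4][O:1][CH:2]=[O:7])cc1>>COC(=O)c1ccc([CH:3]=[CH2:4])cc1.[O:1]=[CH:2][OH:7]`

`CC(C)C[CH2:3][CH2:4][O:1][CH:2]=[O:7]>>CC(C)C[CH:3]=[CH2:4].[O:1]=[CH:2][OH:7]`

Taken from left to right as drawn, the one reaction is an ester pyrolysis (syn elimination of an acid from a carboxylic or carbonic ester) and so is the other.

Only one thing changes between the two structures: the group on C3, a 4-(methoxycarbonyl)phenyl ring in the 4-(methoxycarbonyl)phenyl member and an isobutyl chain in the isobutyl member. Left-hand side of each: a single molecule, a formate ester. The chain to keep in mind runs from the group to C3, then C4, O1 and C2, with C2 double-bonded to O7; H3 is one of the hydrogens on C3. Right-hand side of each: two molecules. One is the alkene with C3 and C4 as its double-bonded carbons. The other is formic acid, built from O1, C2, O7 and H3.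

Bond changes, told once for both members. H3-O7 is a new bond on the right. C3-H3 and C4-O1 are gone. C3-C4 rises to a double bond. At the formyl carbon, O1-C2 rises to a double bond and C2-O7 drops to a single bond.

Where the changed group sits: directly on C3 on both sides, so on an atom whose bonds change. On the right-hand side, C3 with the group is one end of the new double bond, and C4 is the methylene end. In the 4-(methoxycarbonyl)phenyl member a ring carbon is bound to C3, and the methoxycarbonyl lies further off, at the ring position para to it. In the isobutyl member a methylene is bound to C3, and the branching carbon lies one atom further off.

Only the kind of energy changes; level and medium stay B3LYP-D3(BJ)/def2-SVP and the gas phase; structures are not part of the comparison: reactants and products are those of B3LYP-D3(BJ)/def2-SVP, and so are the harmonic frequencies; right-hand side less left-hand side, taken between the separate, relaxed molecules of the two sides: that is either member's reaction energy; lower means more negative or less positive, and a lower member is named only where the two differ by more than 1.0 kcal/mol; free energy is meant at 298.15 K, with each molecule as an ideal gas at 1 atm; one molecule ends as two in both reactions: translation and rotation are gained at the cost of vibration, a gain of entropy that the free energy counts and the electronic energy does not.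

The reaction energies in electronic energy are 17.5 kcal/mol (the 4-(methoxycarbonyl)phenyl member) and 20.2 kcal/mol (the isobutyl member), so that the 4-(methoxycarbonyl)phenyl member lies 2.7 kcal/mol lower.

In free energy the 4-(methoxycarbonyl)phenyl member shows a reaction energy of 2.8 kcal/mol, the isobutyl member one of 4.3 kcal/mol; the 4-(methoxycarbonyl)phenyl member's reaction energy is the lower of the two, by 1.5 kcal/mol.

The difference, the isobutyl member's reaction energy less the 4-(methoxycarbonyl)phenyl member's, is itself a reaction energy: that of a formal exchange, the isobutyl member's reaction run forwards and the 4-(methoxycarbonyl)phenyl member's run backwards.

On going from electronic energy to free energy the reaction energy of the 4-(methoxycarbonyl)phenyl member shifts by -14.7 kcal/mol, the one of the isobutyl member by -15.9 kcal/mol: the difference goes from +2.7 kcal/mol to +1.5 kcal/mol, a change of 1.2 kcal/mol.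

Within the class (156 counted pairs from 168 reactions), by size, reaction energies shift by 14.8 kcal/mol in the median and differences change by 0.5 kcal/mol; eight in ten differences change by no more than 1.0 kcal/mol; a lower member is named in electronic energy in 87 pairs; in free energy that member stays lower in 72, gives way in none, and the call is too close in 15; this pair is part of that count.

In the case of one more pair from this class, no correction is applied: the difference in electronic energy is taken over in free energy, and eight times out of ten that misses by 1.0 kcal/mol or less; the lower member stays the lower in 72 of 87 pairs that can be ranked; the 0.5 kcal/mol of a difference compares with 14.8 kcal/mol for a reaction energy on its own: at least double; agreement between the two settings is counted; the accuracy of the harmonic treatment is a separate matter.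

This pair's own difference changes by 1.2 kcal/mol between the two settings, outside the rule's 1.0 kcal/mol; the 4-(methoxycarbonyl)phenyl member stays the lower member, in electronic energy and in free energy.

How often such an estimate holds was counted on some computed cases of the class; for further cases it may hold less often.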